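`Br[C:8]#[N+:4][O-:3].C/[CH:9]=[N:7]/c1ccc(Cl)cc1>>C[C@H:9]1[O:3][N:4]=[C:8](Br)[N:7]1c1ccc(Cl)cc1`

`C=C[C:8]#[N+:4][O-:3].C/[CH:9]=[N:7]/c1ccc(Cl)cc1>>C=C[C:8]1=[N:4][O:3][C@H:9](C)[N:7]1c1ccc(Cl)cc1`

The pair shown is made of two reactions of a single class: from left to right as drawn, a 1,3-dipolar cycloaddition of a nitrile oxide to an imine each time.

The single change between the two structures lies on C8: the bromo member carries a bromine atom there, the vinyl member a vinyl group, attached through its inner carbon. On the left-hand side of each reaction stand two separate molecules: the nitrile oxide, with the chain C8, N4, O3, and the imine, whose C9 bears a methyl group and whose N7 bears a chlorophenyl ring. The nitrile oxide is drawn with a formal positive charge on N4 and a formal negative charge on O3. On the right-hand side stands one molecule, with a five-membered ring of O3, N4, C8, N7 and C9 and with no formal charges. In both members the right-hand side has two bonds that the left-hand side lacks: C8-N7 forms, and O3-C9 forms. No connection between labelled atoms is gone. C8-N4, triple on the left-hand side, is a double bond on the right-hand side, and N7-C9 drops to a single bond. The varied group sits directly on C8 on both sides, and so on an atom with a new bond on the right-hand side. O3 and C9 stand two bonds away from C8.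

Two reaction energies within 1.0 kcal/mol of each other are too close to call; otherwise the more negative one is named as the lower; the level B3LYP-D3(BJ)/def2-SVP and the gas phase are common to the four reaction energies; a reaction energy is, for both members, the difference between the separate, relaxed molecules of the two sides, left-hand side subtracted from right-hand side; structures are not part of the comparison: reactants and products are those of B3LYP-D3(BJ)/def2-SVP, and so are the harmonic frequencies; a molecule's zero-point-corrected energy takes in, beside the electronic energy, the energy that its harmonic vibrations keep at absolute zero. The bromo member has a reaction energy of -44.1 kcal/mol in electronic energy, the vinyl member one of -38.8 kcal/mol, so that the bromo member lies 5.3 kcal/mol lower. The reaction energies in the zero-point-corrected energy are -40.5 kcal/mol (the bromo member) and -34.5 kcal/mol (the vinyl member), so that the bromo member lies 6.0 kcal/mol lower. Run the vinyl member's reaction forwards and the bromo member's backwards, on paper: the energy of that exchange is the vinyl member's reaction energy less the bromo member's. On going from electronic energy to the zero-point-corrected energy the reaction energy of the bromo member shifts by +3.6 kcal/mol, the one of the vinyl member by +4.3 kcal/mol; the difference was +5.3 kcal/mol and becomes +6.0 kcal/mol: a change of 0.7 kcal/mol. In this class, where 79 pairs of 66 reactions are counted, a reaction energy shifts by 4.2 kcal/mol in the median, a difference by 0.8 kcal/mol (sizes only); eight in ten differences change by 1.3 kcal/mol at most; of 66 pairs with a lower member in electronic energy, that member is still the lower in the zero-point-corrected energy in 60, the other one in none, and the call is too close in 6; that count includes this pair. In the case of one more pair from this class, estimate the difference in the zero-point-corrected energy by the one in electronic energy; eight times out of ten the two lie within 1.3 kcal/mol; the ranking is kept in 60 of 66 ranked pairs; single reaction energies are shifted at least twice as much, 4.2 kcal/mol against 0.8 kcal/mol in the median; the counts compare one setting with the other and give no verdict on the harmonic treatment. This pair's own difference changes by 0.7 kcal/mol between the two settings, within the rule's 1.3 kcal/mol; in electronic energy as in the zero-point-corrected energy, the lower reaction energy belongs to the bromo member.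

How often such an estimate holds was counted on some computed cases of the class; for further cases it may hold less often.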